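What does the transition state of `[Cl:3][C:7][Cl:4].CC[C:8]#[C:2]C(=O)C(F)(F)F>>CC[C:8]1=[C:2](C(=O)C(F)(F)F)[C@@:7]1([Cl:3])[Cl:4]` look like, and how high is its barrier?

The forecaster reasoned that the carbene carbon C7 should attack the filled triple bond through its empty orbital. The forecaster also pictured the lone pair on C7 donating back into the empty orbital of the triple bond.

The step drawn here, read from left to right, is an addition of a singlet carbene to an alkyne (a cyclopropene forms).

Partner A is `[Cl:3][C:7][Cl:4]`, which bears Cl3, Cl4 and C7, and partner B is `CC[C:8]#[C:2]C(=O)C(F)(F)F`, which bears C2 and C8.

Let us read what is drawn. C7 bears Cl3 and Cl4 and has no other bond. C8 carries the ethyl group, C2 carries the trifluoroacetyl group, and C8 and C2 are joined by the triple bond. C7-C8 and C7-C2 are the two bonds that form, so the product holds a three-membered ring of C7, C8 and C2, and C8-C2 drops to a double bond.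

Now back to the reasoning from these structures. The forecaster argued that the trifluoroacetyl group would pull electron density out of the triple bond and make it a worse donor toward C7. The barrier should then be higher than for an alkyne with only alkyl groups. The forecaster judged alkynes in general to be poorer partners for a carbene than alkenes.

Next came the shape of the approach. The forecaster mistook C8 for the richer end of the triple bond and C2 for the poorer one, though the trifluoroacetyl group in fact makes the far carbon, C8, the poorer end. On that mistaken premise, C7 should lean toward C8, so that C7-C8 would be the shorter of the two forming bonds. Both forming bonds should still be long at the transition state. The reaction was expected to release a great deal of energy and the carbene to be highly reactive, so the forecaster judged that the transition state would be early.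

Now let us open the calculation and take one thing at a time, geometry before energy.

The calculation locates a saddle point with a single imaginary frequency of 248i cm-1, and the path runs in one stage. Of the stretching of the two forming bonds in the imaginary mode, C7-C8 makes up 78%.

Look at the bond from C7 to the carbon with the ethyl group: the optimised structure has C7-C8 at 2.28 Å at the transition state. The forecast of 2.25 Å for C7-C8 is 0.03 Å shorter than the calculated value and counts as a hit.

Now turn to the bond from C7 to the carbon with the trifluoroacetyl group, where the same saddle point has C7-C2 at 2.65 Å. The forecast of 2.55 Å for C7-C2 is 0.10 Å shorter than the calculated value and counts as a hit.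

For scale, the finished ring has C7-C8 at 1.47 Å at the product end of the path and C7-C2 at 1.46 Å.

For the next question, by bond order is meant the Wiberg bond order in the IAO basis, by charge the IAO charge, at B3LYP-D3(BJ)/def2-SVP. How far have the forming bonds come at the saddle point? The optimised structure carries a bond order of 0.21 for C7-C8 at the transition state and a bond order of 0.15 for C7-C2. The same structure has a bond order of 2.49 for C8-C2, a bond order of 1.25 for Cl3-C7 and a bond order of 1.27 for C7-Cl4. C7-C8 has covered 19% of the way to its product bond order, and C7-C2 has covered 13% of the way to its product bond order. On average the two forming bonds stand at 16% of their change in bond order. The blind forecast that the transition state would be early holds: this is an early transition state.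

That leaves the energy. For all of it, barriers are counted from the complex of the two partners; unless something else is named they are given in electronic energy, in the gas phase, at ωB97M-V/def2-TZVP//B3LYP-D3(BJ)/def2-SVP.

Bringing the two molecules into their saddle-point shapes has a price: the electronic distortion energy of partner A at B3LYP-D3(BJ)/def2-SVP in the gas phase, 0.1 kcal/mol, is smaller than that of partner B, 2.7 kcal/mol. The two distorted partners then meet with an electronic interaction energy of -7.7 kcal/mol between the two distorted partners at the transition state at B3LYP-D3(BJ)/def2-SVP in the gas phase. Over the whole step the calculation arrives at a reaction energy of -61.5 kcal/mol in electronic energy between the minima at the two ends of the path at ωB97M-V/def2-TZVP//B3LYP-D3(BJ)/def2-SVP in the gas phase.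

And so to your question about the height. With the saddle point and the minima on both sides kept as optimised at B3LYP-D3(BJ)/def2-SVP, the barrier in electronic energy above the complex of the two partners in the gas phase comes to 2.0 kcal/mol at B3LYP-D3(BJ)/def2-SVP, 3.7 kcal/mol at M06-2X/6-311+G(d,p), 1.6 kcal/mol at PBE0-D3(BJ)/def2-TZVP, 5.3 kcal/mol at ωB97X-D/def2-TZVP and 4.8 kcal/mol at ωB97M-V/def2-TZVP. The blind forecast of 9.0 kcal/mol for the barrier in electronic energy above the complex of the two partners at ωB97M-V/def2-TZVP//B3LYP-D3(BJ)/def2-SVP in the gas phase lies 4.2 kcal/mol over the calculated value.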